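Which bonds have to be made and broken when `CO[C:7](=[O:9])[CH-:5][N+:3]#[C:1]c1ccccc1>>CO[c:7]1[o:9][c:1](-c2ccccc2)[n:3][cH:5]1` is read from left to right? The step drawn here, read from left to right, is a ring closure of a C-acyl nitrile ylide to an oxazole. C1-O9 has to be made, and the drawing shows no bond that has to be broken. O9 starts as the carbonyl oxygen of the methyl ester group on C5, and C1 starts as the carbon triple-bonded to N3, with N3 itself bonded to C5. C7-O9, the carbonyl double bond, drops to a single bond. C1-N3 is drawn as a triple bond in the reactant and as a double bond in the product. C5-C7, a single bond in the reactant, rises to a double bond. The reactant carries a formal negative charge on C5 and a formal positive charge on N3, and the product is drawn with neither charge. C1 bears a phenyl ring, C5 bears one hydrogen, and C7 bears a methoxy group. The new bond closes a five-membered ring of O9, C1, N3, C5 and C7. All barriers rest on electronic energies from B3LYP-D3(BJ)/def2-SVP; the geometries are those optimised in the gas phase, and a solvent model enters by single-point energies on them; barriers are heights above the reactant at its lowest located minimum. This step's barrier stands at 6.6 kcal/mol in the gas phase and at 7.5 kcal/mol in a conductor-like polarizable continuum model of toluene; the shift with the change of medium is +0.9 kcal/mol. With 38 steps of this class counted, the shifts centre on a median of +0.6 kcal/mol, with eight of ten inside +0.3 kcal/mol to +0.9 kcal/mol; this step belongs to those counted and lies at the upper edge of that span. Where a further step of this class comes in, to get the barrier in the conductor-like model of toluene, add 0.6 kcal/mol to the one in the gas phase; the margin on that is 0.3 kcal/mol (so far does the span reach from its median); that margin is on the change of medium alone. For the step at hand, 6.6 kcal/mol plus 0.6 kcal/mol gives 7.2 kcal/mol; computed in the conductor-like model of toluene, the barrier is 7.5 kcal/mol, a distance of 0.3 kcal/mol, inside the margin; had nothing been added, 0.9 kcal/mol would lie between the two.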